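Start with the groups on the reacting atoms, as drawn: `C/[N:2]=[N+:5](\C)[N-:3]c1ccc(Br)cc1.C[C:4]#[CH:8]>>C[N:2]1[N:5](C)[N:3](c2ccc(Br)cc2)[C:4](C)=[CH:8]1`. As drawn, from left to right, this step is a 1,3-dipolar cycloaddition of an azimine to an alkyne.

The azimine is an open chain of three nitrogens, N2, N5 and N3. N2 stands at one end of that chain and carries a methyl group; it is joined to N5 by a double bond and has no formal charge. N5, the middle atom, carries the second methyl group and the formal plus charge. N3, at the other end, carries the formal minus charge and a para-bromophenyl ring. The bromine stands para to N3 on that ring and takes no part in the bond changes.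

The alkyne is propyne. C4 is its inner carbon and carries a methyl group; C8 is its terminal carbon and carries one hydrogen. The triple bond joins these two atoms.

Two bonds form, each joining an end of the nitrogen chain to an alkyne carbon. N2-C8 links the methyl-bearing nitrogen to the terminal carbon, and N3-C4 links the aryl-bearing nitrogen to the methyl-bearing carbon. N2-N5 drops to a single bond. C8-C4 drops to a double bond. N5-N3 is drawn as a single bond on both sides of the arrow.

The product is a neutral five-membered ring of three nitrogens and two carbons: each nitrogen has three single bonds, and the ring's one double bond lies between the two carbons.

Both barriers are electronic energies in the gas phase, counted from the separated molecules, on geometries from B3LYP-D3(BJ)/def2-SVP. From B3LYP/def2-SVP to B3LYP-D3(BJ)/def2-SVP this step's barrier goes from 19.8 kcal/mol to 11.5 kcal/mol: by -8.3 kcal/mol. That move has a median of -8.8 kcal/mol in its class (255 steps computed alike) and runs from -10.2 kcal/mol to -7.4 kcal/mol in eight of ten: this step lies inside that span. What to allow for on a next step of this class computed alike: 1.4 kcal/mol around the barrier at B3LYP/def2-SVP with the class's median added, as in eight of ten or more of these steps. This step's own sum, 11.0 kcal/mol, misses its barrier at B3LYP-D3(BJ)/def2-SVP by 0.5 kcal/mol: within the allowance.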